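`C/C(=N/[C:9]#[CH:1])O[CH3:2]`

The reacting atoms C1, C9, C2 and H2 form a ring of four atoms at the transition state. In the reactant `C/C(=N/[C:9]#[CH:1])O[CH3:2]`, C9 and C1 are the two carbons of the ethynyl group on nitrogen. C2 is the carbon of the methoxy group, and H2 is one of its hydrogens. The whole change is `C/C(=N/[C:9]#[CH:1])O[CH3:2]>>CC1=N[C:9](=[CH2:1])[CH2:2]O1`.

Reading the product `CC1=N[C:9](=[CH2:1])[CH2:2]O1` against the reactant names the bonds. C2-H2 breaks. C2-C9 forms, and with it a five-membered ring closes through the oxygen, the imine carbon and the nitrogen. C1-H2 forms, which places the hydrogen on the terminal carbon. C9-C1 drops to a double bond that stands outside the new ring.

Three questions are open. Where on the path does the transition state lie? How high is it? Do the bonds to H2 change one after the other, and where does the ring-closing bond stand beside them?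

Two conventions come ahead of any number. First, bond orders are Wiberg bond orders in the IAO basis. Second, what follows is electronic energy at B3LYP-D3(BJ)/def2-SVP in the gas phase wherever nothing else is named, with each barrier counted from the minimum at the reactant end of the path.

Where is the top of the path? The calculation finds that the transition state lies at 34% of the stretch of the path in which the bonds change.

What does the four-membered ring look like there? The thing to look at is H2, which has one carbon it is leaving and one it is bound for, and the gap between C2 and C9. At this point, 34% into the stretch of the path in which the bonds change, the electronic energy at B3LYP-D3(BJ)/def2-SVP in the gas phase stands at 75.7 kcal/mol above the minimum at the reactant end of the path; C1-H2 is 2.01 Å long (bond order 0.05), C2-C9 is 2.00 Å long (0.43), C2-H2 is 1.56 Å long (0.22).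

How high is that climb as a barrier? The path's own level yields a barrier in electronic energy above the minimum at the reactant end of the path at B3LYP-D3(BJ)/def2-SVP in the gas phase that comes to 75.7 kcal/mol. A single-point energy on the same geometries returns a barrier in electronic energy above the minimum at the reactant end of the path at ωB97M-V/def2-TZVP//B3LYP-D3(BJ)/def2-SVP in the gas phase that comes to 74.3 kcal/mol.

Which of the two bonds to H2 has come further at the top? Here C2-H2 is further along than C1-H2 at the transition state. For the new carbon-carbon bond set against the new bond to hydrogen, C2-C9 is further along than C1-H2 at the transition state.

Does that ranking persist over the whole path? For the hydrogen, along the path C2-H2 changes before C1-H2. For the two new bonds, along the path C1-H2 lags behind C2-C9.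

Is there a resting place between these events? In the computed profile, the path runs in two stages through a single transition state, with no minimum between them.

What remains to be done near the product end? The place to look is again H2, now with its distance to C1, and the ring bond C2-C9 beside it. There, 96% into the stretch of the path in which the bonds change, the electronic energy at B3LYP-D3(BJ)/def2-SVP in the gas phase stands at 23.2 kcal/mol above the minimum at the reactant end of the path; C1-H2 is 1.20 Å long (bond order 0.74), C2-C9 is 1.54 Å long (0.97), C2-H2 is 2.49 Å long (0.00).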